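Four paths leave from the same two molecules, the diene `CO[C:1]([CH:6]=[CH2:4])=[CH2:2]` and the aldehyde `FC(F)[CH:3]=[O:7]`, and the sceptic's opening demand is to see what actually separates them. In the diene the methoxy group stands on C1, C1 is double-bonded to the methylene end C2, and C6 links C1 to the other methylene end, C4. The aldehyde offers C3, which carries the difluoromethyl group, and O7. Two pairings of these four atoms exist. In the meta orientation, `CO[C:1]([CH:6]=[CH2:4])=[CH2:2].FC(F)[CH:3]=[O:7]>>CO[C:1]1=[CH:6][CH2:4][O:7][C@@H:3](C(F)F)[CH2:2]1`, C2-C3 forms and C4-O7 forms. In the para orientation, `CO[C:1]([CH:6]=[CH2:4])=[CH2:2].FC(F)[CH:3]=[O:7]>>CO[C:1]1=[CH:6][CH2:4][C@@H:3](C(F)F)[O:7][CH2:2]1`, C4-C3 forms and C2-O7 forms. Each orientation then goes by two names, exo and endo, with the same bonds under both: exo meta and endo meta on one side, exo para and endo para on the other. Every drawn product holds a six-membered ring with O7 in it. Along the way C1-C6 rises to a double bond, C2-C1 drops to a single bond, C6-C4 drops to a single bond and C3-O7 drops to a single bond.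

What has to be known, then? How high is the barrier on each of the four paths? Does the name exo or endo change it, and does the orientation? Two terms need fixing here: by bond order is meant the Wiberg bond order in the IAO basis, by charge the IAO charge, at B3LYP-D3(BJ)/def2-SVP. How far have the two new bonds come at each transition state?

Start with the meta orientation: the two forming bonds have made 39% of their change in bond order on average at the transition state of the exo meta path, and at the transition state of the exo meta path, C2-C3 is further along than C4-O7. Does the endo name alter that? The two forming bonds have made 39% of their change in bond order on average at the transition state of the endo meta path, and C2-C3 is further along than C4-O7 at the transition state of the endo meta path. How evenly do the two bonds move on these paths? The calculation has a synchronicity of 0.60 at the transition state of the exo meta path, beside a synchronicity of 0.61 at the transition state of the endo meta path. Now the same questions for the para orientation. The two forming bonds have made 42% of their change in bond order on average at the transition state of the exo para path, and the two forming bonds have made 42% of their change in bond order on average at the transition state of the endo para path. At the transition state of the endo para path, C4-C3 is further along than C2-O7. The evenness here comes to a synchronicity of 0.82 at the transition state of the exo para path, beside a synchronicity of 0.77 at the transition state of the endo para path.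

Heights can be asked for now, and they need a convention: here the level is ωB97M-V/def2-TZVP//B3LYP-D3(BJ)/def2-SVP in the gas phase, energies are told in electronic energy and a barrier is measured from the separated molecules, save where something else is named. In the calculation, in rising order of the barrier in electronic energy above the separated molecules at ωB97M-V/def2-TZVP//B3LYP-D3(BJ)/def2-SVP in the gas phase: the endo meta path, 15.7 kcal/mol, and the exo meta path, 16.1 kcal/mol, about the same; the endo para path, 23.7 kcal/mol, and the exo para path, 24.2 kcal/mol, about the same. Does the endo or exo name separate the meta pair? The barrier in electronic energy above the separated molecules at ωB97M-V/def2-TZVP//B3LYP-D3(BJ)/def2-SVP in the gas phase of the exo meta path and that of the endo meta path lie 0.4 kcal/mol apart, which counts as about the same. Is a verdict possible between those two? On these figures, the endo meta path and the exo meta path lie too close to name a winner. And the orientation? Set across it, the barrier in electronic energy above the separated molecules at ωB97M-V/def2-TZVP//B3LYP-D3(BJ)/def2-SVP in the gas phase of the endo meta path lies 8.5 kcal/mol below that of the exo para path. Beside that stands the second comparison: the barrier in electronic energy above the separated molecules at ωB97M-V/def2-TZVP//B3LYP-D3(BJ)/def2-SVP in the gas phase of the endo meta path lies 8.0 kcal/mol below that of the endo para path. What of the ring products themselves? Computed for them, in rising order of the reaction energy in electronic energy between the separate, relaxed molecules of the two sides at ωB97M-V/def2-TZVP//B3LYP-D3(BJ)/def2-SVP in the gas phase: the endo meta path, -34.4 kcal/mol, and the exo meta path, -34.4 kcal/mol, and the endo para path, -33.4 kcal/mol, and the exo para path, -33.4 kcal/mol, about the same.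

Where on the path does each transition state stand? The transition state of the exo meta path is early, and the transition state of the endo meta path is early. Beside these, the transition state of the exo para path is central, and the transition state of the endo para path is central. What do the reacting atoms carry at that point? The diene's two ends show C2 with a charge of -0.35 e at the transition state of the exo meta path and C4 with a charge of -0.15 e. The same two carbons in the para orientation show C4 with a charge of -0.28 e at the transition state of the exo para path and C2 with a charge of -0.20 e. O7 is joined to C4 in the meta product and to C2 in the para product. Across the four optimised structures, in rising order of the charge on O7 at the transition state: the exo meta path, -0.51 e, and the endo meta path, -0.50 e, about the same; the endo para path, -0.45 e, and the exo para path, -0.44 e, about the same. Does the charge on O7 at the transition state go along with the barrier here? Among the four paths, in every pair that differs in both, the lower barrier in electronic energy above the separated molecules at ωB97M-V/def2-TZVP//B3LYP-D3(BJ)/def2-SVP in the gas phase goes with the more negative charge on O7 at the transition state.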